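A: Start with the groups in `COc1cccc([C:7]2=[CH:2][CH2:6]C[CH2:3]2)c1>>COc1cccc([C:7]2=[CH:3]C[CH:6]=[CH:2]2)c1.[H][H]`. A methoxyphenyl group sits on C7, and C7 is drawn double to C2. H3 sits on C3, next to C7, and H6 sits on C6, next to C2. The ring as drawn has five members.

B: Which bonds have to change?

A: H6-C6 and C3-H3 break, and H6-H3 forms. C6-C2 and C7-C3 rise to a double bond, and C2-C7 drops to a single bond. The step drawn here, read from left to right, is a loss of dihydrogen from a five-membered ring (a 1,4-elimination across the ring).

B: What would one expect from the structures alone?

A: The forecaster reasoned that two strong bonds from carbon to hydrogen must break at once. It thought the bond between the hydrogens would form late. The forecaster judged a five-membered frame to be less well aligned for this than a six-membered one. It expected a barrier well above the reaction energy.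

B: And the energy of the whole change?

A: The forecaster reasoned that the step trades two bonds from carbon to hydrogen for one bond between the hydrogens and one pi bond. It expected that trade to be uphill. The forecaster assumed that conjugation of the new diene with the aryl ring would lower the product somewhat.

B: How high is the saddle point, then?

A: Unless something else is named, an energy here is an electronic energy at ωB97M-V/def2-TZVP on geometries from B3LYP-D3(BJ)/def2-SVP in the gas phase, and a barrier is counted from the reactant at its lowest located minimum. The calculation gives a 64.6 kcal/mol barrier in electronic energy above the reactant at its lowest located minimum at ωB97M-V/def2-TZVP//B3LYP-D3(BJ)/def2-SVP in the gas phase. The blind forecast of 72.0 kcal/mol for the barrier in electronic energy above the reactant at its lowest located minimum at ωB97M-V/def2-TZVP//B3LYP-D3(BJ)/def2-SVP in the gas phase was 7.4 kcal/mol too high.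

B: Now go through the kinds of energy. What does zero-point energy do?

A: Going from electronic energy to electronic energy with zero-point energy at B3LYP-D3(BJ)/def2-SVP in the gas phase lowers the barrier, counted from the reactant at its lowest located minimum, by 5.2 kcal/mol. The climb comes out as a 59.4 kcal/mol barrier in electronic energy with zero-point energy above the reactant at its lowest located minimum at ωB97M-V/def2-TZVP//B3LYP-D3(BJ)/def2-SVP in the gas phase.

B: Enthalpy?

A: Next comes a 59.1 kcal/mol barrier in enthalpy above the reactant at its lowest located minimum at ωB97M-V/def2-TZVP//B3LYP-D3(BJ)/def2-SVP in the gas phase.

B: And free energy?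

A: The step has a 59.9 kcal/mol barrier in free energy (harmonic, 1 atm) above the reactant at its lowest located minimum at ωB97M-V/def2-TZVP//B3LYP-D3(BJ)/def2-SVP in the gas phase.

B: What is the treatment of low modes after Grimme?

A: It gives each vibration an entropy between that of a harmonic oscillator and that of a free rotor, closer to the rotor the softer the vibration, and it leaves zero-point energy and enthalpy harmonic. With it the step has a 59.9 kcal/mol barrier in free energy (low modes after Grimme, 1 atm) above the reactant at its lowest located minimum at ωB97M-V/def2-TZVP//B3LYP-D3(BJ)/def2-SVP in the gas phase.

B: And the standard state?

A: The harmonic treatment gives a 59.9 kcal/mol barrier in free energy (harmonic, 1 M) above the reactant at its lowest located minimum at ωB97M-V/def2-TZVP//B3LYP-D3(BJ)/def2-SVP in the gas phase, and the treatment of low modes gives a 59.9 kcal/mol barrier in free energy (low modes after Grimme, 1 M) above the reactant at its lowest located minimum at ωB97M-V/def2-TZVP//B3LYP-D3(BJ)/def2-SVP in the gas phase.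

B: Where does the step lead?

A: The path has a reaction energy of 32.0 kcal/mol in electronic energy between the minima at the two ends of the path at ωB97M-V/def2-TZVP//B3LYP-D3(BJ)/def2-SVP in the gas phase. It also carries a reaction energy of 32.2 kcal/mol in electronic energy between the minima at the two ends of the path at B3LYP-D3(BJ)/def2-SVP in the gas phase. The products show a reaction energy of 33.0 kcal/mol in electronic energy between the separate, relaxed molecules of the two sides at ωB97M-V/def2-TZVP//B3LYP-D3(BJ)/def2-SVP in the gas phase. The blind forecast of 31.0 kcal/mol for the reaction energy in electronic energy between the separate, relaxed molecules of the two sides at ωB97M-V/def2-TZVP//B3LYP-D3(BJ)/def2-SVP in the gas phase was 2.0 kcal/mol too low, which counts as a hit.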